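What has to be made and broken in `CC[S@:7]([CH2:1][CH3:8])=[N:9]C(=O)c1ccc(Cl)cc1>>[CH2:8]=[CH2:1].CC[S:7][NH:9]C(=O)c1ccc(Cl)cc1`? H8-N9 forms, H8-C8 breaks and C1-S7 breaks. C8-C1 rises to a double bond, and S7-N9 drops to a single bond. S7 carries two ethyl groups, and the atoms C1 and C8 belong to one of them: C1 is its carbon on sulfur, C8 its terminal carbon. N9 bears the chlorobenzoyl group and ends up with the former H8.

The step drawn here, read from left to right, is a syn elimination of a sulfilimine over five centres, the nitrogen taking the beta hydrogen, giving an alkene and a sulfenamide.

A sceptic needs to know where a barrier for this step comes from. The saddle point and the minima on both sides were optimised at B3LYP-D3(BJ)/def2-SVP, and every other level here is a single point on those geometries. So two things stay open. How far does the number differ when the basis set alone is exchanged? How far does it differ when the functional alone is exchanged?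

Here the level is B3LYP-D3(BJ)/def2-SVP in the gas phase, energies are told in electronic energy and a barrier is measured from the reactant at its lowest located minimum, save where something else is named.

Take the basis set: in electronic energy in the gas phase, the change from B3LYP-D3(BJ)/def2-SVP to B3LYP-D3(BJ)/def2-TZVP//B3LYP-D3(BJ)/def2-SVP raises the barrier, counted from the reactant at its lowest located minimum, by 4.2 kcal/mol. Now the functional, with the basis set of the geometry kept: in electronic energy in the gas phase, the change from B3LYP-D3(BJ)/def2-SVP to PBE0-D3(BJ)/def2-SVP//B3LYP-D3(BJ)/def2-SVP raises the barrier, counted from the reactant at its lowest located minimum, by 1.9 kcal/mol.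

Those are differences, and a reader still has to ask what each level assigns to the step itself. The level of the geometry gives this step a barrier of 26.2 kcal/mol at B3LYP-D3(BJ)/def2-SVP in the gas phase, in electronic energy, above the reactant at its lowest located minimum. With the other basis set, the step has a barrier of 30.4 kcal/mol at B3LYP-D3(BJ)/def2-TZVP//B3LYP-D3(BJ)/def2-SVP in the gas phase, in electronic energy, above the reactant at its lowest located minimum. With the other functional, the step has a barrier of 28.1 kcal/mol at PBE0-D3(BJ)/def2-SVP//B3LYP-D3(BJ)/def2-SVP in the gas phase, in electronic energy, above the reactant at its lowest located minimum.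

What lies between the two sides of the reaction, ethylene and the sulfenamide on the right, the sulfilimine on the left? The level of the geometry assigns the step a 2.6 kcal/mol reaction energy at B3LYP-D3(BJ)/def2-SVP in the gas phase, in electronic energy, between the separate, relaxed molecules of the two sides. With the other basis set, the step carries a 5.4 kcal/mol reaction energy at B3LYP-D3(BJ)/def2-TZVP//B3LYP-D3(BJ)/def2-SVP in the gas phase, in electronic energy, between the separate, relaxed molecules of the two sides. With the other functional, it carries a 7.4 kcal/mol reaction energy at PBE0-D3(BJ)/def2-SVP//B3LYP-D3(BJ)/def2-SVP in the gas phase, in electronic energy, between the separate, relaxed molecules of the two sides.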